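How much does the barrier of this step depend on the level of theory?

Let us begin with the structures: `COC(OC)[C@@:9]1([Se@@:3](C)=[O:7])CC[CH2:2]1>>COC(OC)[C:9]1=[CH:2]CC1.C[Se:3][OH:7]`. On the left, C9 belongs to a four-membered ring and carries two groups: the dimethoxymethyl group and the selenium atom Se3, which bears a methyl group and the doubly bonded oxygen O7. C2 is the ring carbon next to C9, and H2 is one of its two hydrogens. On the right, the ring holds a double bond, and Se3, O7 and H2 stand in a separate molecule. Reading the two sides against each other, the H2-O7 bond forms, the C2-H2 bond breaks and the C9-Se3 bond breaks, while C2-C9 rises to a double bond and Se3-O7 drops to a single bond.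

The step drawn here, read from left to right, is a selenoxide syn elimination.

The saddle point and the minima on both sides were optimised at B3LYP-D3(BJ)/def2-SVP in the gas phase, and every other level named below is a single point on those geometries. Two questions are open. How high does the saddle point stand above the reactant, and how do the two sides compare in energy? Unless something else is named, an energy here is an electronic energy at B3LYP-D3(BJ)/def2-SVP in the gas phase and a barrier is counted from the reactant at its lowest located minimum. For the saddle point, the calculation gives a 19.5 kcal/mol barrier in electronic energy above the reactant at its lowest located minimum at B3LYP-D3(BJ)/def2-SVP in the gas phase. For the step as a whole, it gives a reaction energy of 6.4 kcal/mol in electronic energy between the separate, relaxed molecules of the two sides at B3LYP-D3(BJ)/def2-SVP in the gas phase.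

What does B3LYP/def2-SVP give? The saddle point comes out with a 19.4 kcal/mol barrier in electronic energy above the reactant at its lowest located minimum at B3LYP/def2-SVP//B3LYP-D3(BJ)/def2-SVP in the gas phase. The two sides are separated by a reaction energy of -3.7 kcal/mol in electronic energy between the separate, relaxed molecules of the two sides at B3LYP/def2-SVP//B3LYP-D3(BJ)/def2-SVP in the gas phase. At B3LYP-D3(BJ)/def2-SVP, in electronic energy, the D3(BJ) dispersion term moves the barrier, counted from the reactant at its lowest located minimum, by 0.1 kcal/mol: the two values count as about the same.

Now take the basis sets in turn, beginning with B3LYP-D3(BJ)/6-31G(d). Its single point yields a 22.5 kcal/mol barrier in electronic energy above the reactant at its lowest located minimum at B3LYP-D3(BJ)/6-31G(d)//B3LYP-D3(BJ)/def2-SVP in the gas phase. The step as a whole has a reaction energy of 8.9 kcal/mol in electronic energy between the separate, relaxed molecules of the two sides at B3LYP-D3(BJ)/6-31G(d)//B3LYP-D3(BJ)/def2-SVP in the gas phase. Set against B3LYP-D3(BJ)/def2-SVP, B3LYP-D3(BJ)/6-31G(d)//B3LYP-D3(BJ)/def2-SVP raises the barrier, counted from the reactant at its lowest located minimum, by 3.0 kcal/mol; both barriers are in electronic energy in the gas phase.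

And B3LYP-D3(BJ)/def2-TZVP? Here the saddle point has a 23.7 kcal/mol barrier in electronic energy above the reactant at its lowest located minimum at B3LYP-D3(BJ)/def2-TZVP//B3LYP-D3(BJ)/def2-SVP in the gas phase. The two sides show a reaction energy of 6.2 kcal/mol in electronic energy between the separate, relaxed molecules of the two sides at B3LYP-D3(BJ)/def2-TZVP//B3LYP-D3(BJ)/def2-SVP in the gas phase. Set against B3LYP-D3(BJ)/def2-SVP, B3LYP-D3(BJ)/def2-TZVP//B3LYP-D3(BJ)/def2-SVP raises the barrier, counted from the reactant at its lowest located minimum, by 4.2 kcal/mol; both barriers are in electronic energy in the gas phase.

Two names remain, and M06-2X/6-31G(d) comes next. Its single point yields a 25.7 kcal/mol barrier in electronic energy above the reactant at its lowest located minimum at M06-2X/6-31G(d)//B3LYP-D3(BJ)/def2-SVP in the gas phase. The whole step carries a reaction energy of 5.1 kcal/mol in electronic energy between the separate, relaxed molecules of the two sides at M06-2X/6-31G(d)//B3LYP-D3(BJ)/def2-SVP in the gas phase. Set against B3LYP-D3(BJ)/def2-SVP, M06-2X/6-31G(d)//B3LYP-D3(BJ)/def2-SVP raises the barrier, counted from the reactant at its lowest located minimum, by 6.2 kcal/mol; both barriers are in electronic energy in the gas phase.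

One single point remains. The saddle point there has a 29.0 kcal/mol barrier in electronic energy above the reactant at its lowest located minimum at ωB97M-V/def2-TZVP//B3LYP-D3(BJ)/def2-SVP in the gas phase. For the two sides, the calculation arrives at a reaction energy of 6.2 kcal/mol in electronic energy between the separate, relaxed molecules of the two sides at ωB97M-V/def2-TZVP//B3LYP-D3(BJ)/def2-SVP in the gas phase. Set against B3LYP-D3(BJ)/def2-SVP, ωB97M-V/def2-TZVP//B3LYP-D3(BJ)/def2-SVP raises the barrier, counted from the reactant at its lowest located minimum, by 9.5 kcal/mol; both barriers are in electronic energy in the gas phase.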